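What happens, atom by atom, when this alkyne meets this borane?

Start with the groups at the reacting atoms, as drawn: `COC(C[C:9]#[CH:5])OC.C[BH:1]C>>COC(C/[CH:9]=[CH:5]/[B:1](C)C)OC`. On the left, C5 is the terminal carbon of the alkyne `[CH:5]#[C:9]CC(OC)OC` and bears a hydrogen; C9 is the inner alkyne carbon, with a methylene group next to it, and that methylene is joined to a carbon with two methoxy groups. The second molecule, `C[BH:1]C`, is dimethylborane: B1 bears two methyl groups and H1.

As drawn, from left to right, this step is a hydroboration of an alkyne by a free monomeric borane, boron and hydrogen adding to one side over four centres.

The product side holds a single molecule, `COC(C/[CH:9]=[CH:5]/[B:1](C)C)OC`. Two bonds are new in it: C5-B1 forms at the terminal carbon, and C9-H1 forms at the inner carbon. One bond is gone: B1-H1 breaks, and the hydrogen that boron carried on the left stands on C9 on the right. C5-C9 is drawn triple on the left and double on the right. In the drawn product, the boron sits on the terminal carbon, and the carbon bearing the methylene group holds H1. The double bond is drawn trans, with B1 on one side and the methylene carbon on the other.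

The level is B3LYP-D3(BJ)/def2-SVP in the gas phase, for geometries and harmonic frequencies too; the class is one in which two molecules become one; both reaction energies are differences between the separate, relaxed molecules of the two sides, product side less reactant side; free energies are for ideal gases at 298.15 K, each species at 1 atm. The electronic reaction energy of this step, -54.4 kcal/mol, becomes -38.7 kcal/mol in free energy: the correction amounts to +15.7 kcal/mol. The entropy term alone comes to +11.8 kcal/mol: the product is one molecule where two moved and turned freely, and that motion is now vibration; beside the entropy term stands +3.9 kcal/mol of zero-point energy and thermal enthalpy. Over 22,021 computed steps of every class in which two molecules become one (up to 28 non-hydrogen atoms), the middle one of the corrections is +18.1 kcal/mol; four in five stay between +16.1 kcal/mol and +19.7 kcal/mol; for a step whose class is not counted, that gives: electronic reaction energy plus 18.1 kcal/mol, margin 2.0 kcal/mol. The margin is too narrow for some kinds of joining, though, whose correction is only about 15 kcal/mol. +15.4 kcal/mol is the median correction of 104 counted steps of this one class; four in five of them lie from +13.8 kcal/mol to +16.6 kcal/mol; this step's own correction lies inside that range. With the class known, add 15.4 kcal/mol to a further step's electronic reaction energy to get the one in free energy, with a margin of 1.6 kcal/mol (how far that range reaches from its median); neither margin says how accurate a reaction energy is at this level: each measures the spread of the correction. On this step, by the count of molecules alone, -54.4 kcal/mol plus 18.1 kcal/mol gives -36.3 kcal/mol, 2.4 kcal/mol from the computed -38.7 kcal/mol: outside the count's margin of 2.0 kcal/mol. By the class's median, -54.4 kcal/mol plus 15.4 kcal/mol, the estimate for this step is -39.0 kcal/mol: a gap of 0.3 kcal/mol to the computed -38.7 kcal/mol, inside the class's margin of 1.6 kcal/mol; on this step the class's rule is the closer of the two.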